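Start with me at the reactant end of the path, where every bond stands as drawn on the left of this scheme: `FC(F)(F)[C:4]#[N+:1][S-:7].[CH2:6]=[O:3]>>FC(F)(F)[C:4]1=[N:1][S:7][CH2:6][O:3]1`. As drawn, from left to right, this step is a 1,3-dipolar cycloaddition of a nitrile sulfide to a carbonyl group.

Take the left side atom by atom. In `FC(F)(F)[C:4]#[N+:1][S-:7]` you have a chain of three atoms: C4, N1 and S7. C4 carries the trifluoromethyl group and is drawn with a triple bond to N1. N1 has the formal positive charge, and S7, at the end of the chain, has the formal negative charge. In `[CH2:6]=[O:3]` you have two heavy atoms, C6 and O3, joined by a double bond, and C6 is a methylene end.

Now the right side. In `FC(F)(F)[C:4]1=[N:1][S:7][CH2:6][O:3]1` a five-membered ring runs from C4 through N1, S7, C6 and O3 and back to C4. Read the two sides against each other and you see that two bonds form: C4-O3 joins the carbon bearing the trifluoromethyl group to the oxygen, and S7-C6 joins the sulfur to the methylene carbon. C4-N1 is drawn triple on the left and double on the right, and O3-C6 drops to a single bond. The trifluoromethyl group is on C4 on both sides, and the formal charges on N1 and S7 are gone from the right side.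

Two conventions before we walk the path. Note that unless something else is named, an energy here is an electronic energy at B3LYP-D3(BJ)/def2-SVP in the gas phase and a barrier is counted from the complex of the two partners. Note too that charges are IAO charges and bond orders are Wiberg bond orders in the IAO basis. The path runs in one stage. The atoms to watch on it are C4, O3, S7 and C6.

Where does the transition state lie? The transition state is reached at 41% of the stretch of the path in which the bonds change. And how high is it? The climb comes out as a 6.9 kcal/mol barrier in electronic energy above the complex of the two partners at B3LYP-D3(BJ)/def2-SVP in the gas phase. Beside it, the calculation places a 7.7 kcal/mol barrier in electronic energy above the complex of the two partners at ωB97M-V/def2-TZVP//B3LYP-D3(BJ)/def2-SVP in the gas phase. How far have the bond changes come at that transition state? Judged by how far the bond changes have come at the transition state, 29% on average (under 40% early, over 60% late), the transition state is early; the per cent of the stretch says where it lies on the way, which is another measure.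

How do you find C4-O3 and S7-C6 near the middle of the stretch? The point at 51% of the stretch of the path in which the bonds change has an electronic energy at B3LYP-D3(BJ)/def2-SVP in the gas phase of 5.7 kcal/mol above the complex of the two partners, with 1.85 Å for C4-O3 (bond order 0.43), 2.56 Å for S7-C6 (0.46). And how do C4-O3 and S7-C6 stand towards the close of the stretch? The point at 97% of that stretch has an energy of -27.1 kcal/mol, with 1.38 Å for C4-O3 (bond order 1.01), 2.13 Å for S7-C6 (0.88). The path goes on beyond the point at 97% of that stretch: the energy there is still 8.4 kcal/mol above the minimum at the product end of the path. For the whole step, the calculation returns a reaction energy of -35.5 kcal/mol in electronic energy between the minima at the two ends of the path at B3LYP-D3(BJ)/def2-SVP in the gas phase. For steps of this kind the more reliable ωB97M-V/def2-TZVP puts the reaction energy about 13 kcal/mol lower than B3LYP-D3(BJ)/def2-SVP does, which would make it about -48 kcal/mol for this step.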